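`COC(=O)C[C:4](=[CH2:3])[CH2:9][S@@:5](C)=[O:6]`

Two bonds to track: C3-O6 has to form and C9-S5 has to break, across `COC(=O)C[C:4](=[CH2:3])[CH2:9][S@@:5](C)=[O:6]>>COC(=O)C[C:4]([CH2:3][O:6][S:5]C)=[CH2:9]`. As drawn, from left to right, this step is a [2,3]-sigmatropic rearrangement of an allylic sulfoxide or selenoxide (the Mislow-Evans type). The reactant is a methyl ester, and the methylene next to its carbonyl carbon is bonded to C4, an alkene carbon that bears no hydrogen. C4 is double-bonded to C3, a terminal methylene, and single-bonded to C9, a methylene that carries the sulfoxide sulfur S5. S5 holds O6 and a methyl group, and its configuration is specified in the drawing. The product is a sulfenate ester: C3 is a methylene bonded to O6, O6 is bonded to S5, and S5 carries the methyl group, with no configuration drawn. C9 is the terminal methylene on C4 in the product. C4-C9 rises to a double bond and C3-C4 drops to a single bond. S5-O6 drops to a single bond as well. At the saddle point, the reacting atoms form a ring of five atoms. Every barrier is taken from the reactant at its lowest located minimum; a solvent model enters by single points alone, on the geometries optimised in the gas phase; the level is B3LYP-D3(BJ)/def2-SVP throughout, and the kind of energy is electronic. This step's barrier stands at 15.8 kcal/mol in the gas phase and at 17.4 kcal/mol in a conductor-like polarizable continuum model of toluene, a shift of +1.6 kcal/mol with the change of medium. Across the 157 steps counted in this class, the barrier shifts by a median of +1.5 kcal/mol, in eight of ten steps by +1.0 kcal/mol to +1.8 kcal/mol; this step is one of the counted; it lies within that span. For a further step that belongs to this class, add 1.5 kcal/mol to the value in the gas phase, and the result estimates that step's barrier in the conductor-like model of toluene, plus or minus 0.5 kcal/mol (so far does the span reach from its median); such a margin leaves the continuum model's own error aside. This step's barrier by the rule is 15.8 kcal/mol plus 1.5 kcal/mol, which is 17.3 kcal/mol; the barrier computed in the conductor-like model of toluene is 17.4 kcal/mol, and that leaves 0.1 kcal/mol, inside the margin; with nothing added the gap would be 1.6 kcal/mol. B3LYP-D3(BJ)/def2-SVP puts this step's gas-phase barrier too low: on the same geometries ωB97M-V/def2-TZVP gives 29.9 kcal/mol.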